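I start with what is drawn. The alkene is `C/[CH:5]=[CH:9]\C`, and its two reacting carbons, C5 and C9, each carry one methyl group and one hydrogen. The other partner is `[H]/N=[C:6](/C)[NH2:8]`. Its carbon C6 carries a methyl group, an imine nitrogen and the amino nitrogen N8. The product is `[H]/N=[C:6](/C)[C@H:9](C)[C@H:5](C)[NH2:8]`. I read the changes off these drawings. C6-C9 forms. N8-C5 forms. C6-N8 breaks. C5-C9 drops to a single bond. The imine group stays on C6 throughout. The four reacting atoms make a ring of four at the transition state.

What would one expect from the structures alone? The forecaster reasoned that the alkene has nothing to activate it and that the amino group should leave poorly. It reasoned that a four-centre addition of a single bond across a double bond should be forbidden in the simplest orbital picture, so the barrier was expected to lie above that of an ordinary thermal step. The forecaster pictured C6 as the electrophilic end, with the imine lone pair expected to push in as C6-N8 stretches. C6-N8 should therefore change before N8-C5, and N8 was expected to swing over to C5 at the end. The forecaster argued that the old bond to nitrogen would have to be largely gone before nitrogen can migrate, so the transition state should be late. It thought the mismatch among the bonds would split the path into two stages through one saddle point.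

Now I walk the path. Two conventions come before anything else. On energies: unless something else is named, an energy here is an electronic energy at B3LYP-D3(BJ)/def2-SVP in the gas phase, and a barrier is counted from the complex of the two partners. On bonds, bond orders are Wiberg bond orders in the IAO basis.

I look at the four-membered ring near the start of the stretch. How do the two new contacts stand, and is the old bond intact? In the calculation, 3% into the stretch of the path in which the bonds change, the electronic energy at B3LYP-D3(BJ)/def2-SVP in the gas phase stands at 27.3 kcal/mol above the complex of the two partners; C6-C9 is 2.48 Å long (bond order 0.03), N8-C5 is 2.35 Å long (0.04), C6-N8 is 1.43 Å long (1.05).

Next question: where is the top? On the path, the transition state comes at 44% of the stretch of the path in which the bonds change. The climb to it comes out as a 64.0 kcal/mol barrier in electronic energy above the complex of the two partners at B3LYP-D3(BJ)/def2-SVP in the gas phase. A single-point energy on the same geometry gives a 65.4 kcal/mol barrier in electronic energy above the complex of the two partners at ωB97M-V/def2-TZVP//B3LYP-D3(BJ)/def2-SVP in the gas phase. On the height, the blind forecast of 52.0 kcal/mol for the barrier in electronic energy above the complex of the two partners at B3LYP-D3(BJ)/def2-SVP in the gas phase was 12.0 kcal/mol too low. The blind forecast that the transition state would be late does not hold: judged by how far the bond changes have come, the transition state is central.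

Now the sequence. I ask each bond where its midpoint lies. For the bond to nitrogen that closes, N8-C5 reaches half of its change at 42% of the stretch of the path in which the bonds change. For the bond that opens, C6-N8 reaches half of its change at 65% of that stretch. As to which of these two moves when, the blind forecast that C6-N8 would change before N8-C5 along the path does not hold: along the path C6-N8 lags behind N8-C5. The carbon-carbon contact has its own answer: along the path C6-C9 changes before C6-N8.

What about the outline of the path as a whole? The blind forecast that the path would run in two stages does not hold: the path has a single stage.

I finish at the product end and check the same three distances again. There, 100% into the stretch of the path in which the bonds change, the electronic energy at B3LYP-D3(BJ)/def2-SVP in the gas phase stands at 14.2 kcal/mol above the complex of the two partners; C6-C9 is 1.57 Å long (bond order 0.94), N8-C5 is 1.46 Å long (0.99), C6-N8 is 2.14 Å long (0.12).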